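`COc1cccc([C:7](=[O:8])[CH:10]=[C:6]=[O:3])c1.C[CH:4]=[O:2]>>COc1cccc([C:7]2=[CH:10][C:6](=[O:3])[O:2][C@H:4](C)[O:8]2)c1`

`c1ccc(O[C:7]([CH:10]=[C:6]=[O:3])=[O:8])cc1.C[CH:4]=[O:2]>>C[C@@H:4]1[O:8][C:7](Oc2ccccc2)=[CH:10][C:6](=[O:3])[O:2]1`

The two reactions shown share their class: either one, taken from left to right as drawn, is a [4+2] cycloaddition of an alpha-oxoketene with a carbonyl compound to a 1,3-dioxin-4-one.

The one change between the two structures is the group on C7: the 3-methoxyphenyl member has a 3-methoxyphenyl ring there, attached through a ring carbon, and the phenoxy member has a phenoxy group, attached through its oxygen. On the left-hand side of each reaction stand two molecules: the alpha-oxoketene, with the ketene carbons C10 and C6 joined to the C7 carbonyl, and acetaldehyde, the same partner in both. On the right-hand side stands one molecule, built around a six-membered ring. Reading round that ring from O8, you meet C7, C10, C6, O2 and C4, and C4 closes back to O8. Two new bonds make the ring: O8-C4 forms and C6-O2 forms. In both reactions, O8-C7 drops to a single bond, C10-C6 drops to a single bond and C4-O2 drops to a single bond, while C7-C10 rises to a double bond. The changed group sits directly on C7 on both sides of each reaction, and on the right-hand side C7 is a ring atom. C7 is an atom whose bonds change, through O8-C7 and C7-C10, and it is the neighbour of O8, one end of the new O8-C4 bond. The other new bond, C6-O2, starts at C6, two bonds away from C7, with C10 in between.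

A reaction energy is, for both members, the difference between the separate, relaxed molecules of the two sides, left-hand side subtracted from right-hand side; what is compared throughout is the electronic reaction energy in the gas phase; lower means more negative or less positive, and a lower member is named only where the two differ by more than 1.0 kcal/mol; structures are not part of the comparison: reactants and products are those optimised at B3LYP-D3(BJ)/def2-SVP for both levels. For the reaction energy at M06-2X/def2-TZVP the calculation returns -34.7 kcal/mol for the 3-methoxyphenyl member and -22.8 kcal/mol for the phenoxy member: a difference of 11.9 kcal/mol, and the 3-methoxyphenyl member lies lower. At ωB97M-V/def2-TZVP the 3-methoxyphenyl member shows a reaction energy of -32.5 kcal/mol, the phenoxy member one of -21.1 kcal/mol: the 3-methoxyphenyl member is lower in reaction energy by 11.4 kcal/mol. The difference, the phenoxy member's reaction energy less the 3-methoxyphenyl member's, is itself a reaction energy: that of a formal exchange, the phenoxy member's reaction run forwards and the 3-methoxyphenyl member's run backwards. Between M06-2X/def2-TZVP and ωB97M-V/def2-TZVP the shifts in reaction energy are +2.2 kcal/mol for the 3-methoxyphenyl member, +1.7 kcal/mol for the phenoxy member: the difference goes from +11.9 kcal/mol to +11.4 kcal/mol, a change of 0.5 kcal/mol. For 824 pairs from 468 reactions of the class, one reaction energy shifts by 1.9 kcal/mol and a pair's difference by 0.3 kcal/mol (median sizes); in eight pairs out of ten the difference changes by 0.5 kcal/mol at most; 567 pairs can be ranked at M06-2X/def2-TZVP, and at ωB97M-V/def2-TZVP the ranking is unchanged in 527, reversed in none and lost, as too close, in 40; this pair is part of that count. In the case of one more pair from this class, the difference at M06-2X/def2-TZVP serves as the estimate at ωB97M-V/def2-TZVP, to within 0.5 kcal/mol eight times out of ten; in 527 of the 567 ranked pairs the lower member stays the same; for a single reaction energy the median shift is 1.9 kcal/mol, two times the difference's 0.3 kcal/mol or more; the accuracy of either level is not what these counts test. For this pair the rule is off by 0.5 kcal/mol, a miss within the 0.5 kcal/mol that covers eight pairs in ten; the ranking is the same both times: the 3-methoxyphenyl member lies lower at M06-2X/def2-TZVP and at ωB97M-V/def2-TZVP.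

How often such an estimate holds was counted on some computed cases of the class; for further cases it may hold less often.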